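Groups on the reacting atoms, straight off the drawing: `COC(=O)[N-:1]/[N+:7](C)=[N:5]/C.C1CC1[C:8]#[CH:2]>>COC(=O)[N:1]1[N:7](C)[N:5](C)[C:8](C2CC2)=[CH:2]1`. The step drawn here, read from left to right, is a 1,3-dipolar cycloaddition of an azimine to an alkyne.

One partner is an open chain of three nitrogens, N1, N7 and N5. N1 carries the formal negative charge and bears a methoxycarbonyl group, so the carbonyl carbon of a methyl carbamate sits right on one reacting end. N7, in the middle, carries the formal positive charge and a methyl group. N5, the other end, bears a methyl group and is drawn double-bonded to N7, while N1 is drawn single-bonded to N7. The other partner is a terminal alkyne, with the triple bond between C8 and C2. C8 bears a cyclopropyl group, a ring of three carbons attached straight to the alkyne carbon, and C2 bears one hydrogen.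

The two ends of the chain meet the two ends of the alkyne: N5 goes to the carbon with the cyclopropyl group, N1 to the carbon with the hydrogen. Two bonds form, N5-C8 and N1-C2. N5-N7 drops to a single bond. C8-C2 goes from triple to double as drawn. N7-N1 is a single line on both sides of the arrow. At the saddle point the reacting atoms form a ring of five atoms.

New in the product is a five-membered ring of three nitrogens in a row and two carbons, its one double bond between C8 and C2. C2 keeps its hydrogen and C8 its cyclopropyl group, the carbamate group and both methyl groups stay on their nitrogens, and every ring atom is free of formal charge.

The geometries come from B3LYP-D3(BJ)/def2-SVP; the barriers, electronic energies in the gas phase, count from the separated molecules. 7.7 kcal/mol at B3LYP-D3(BJ)/def2-SVP, 12.6 kcal/mol at B3LYP-D3(BJ)/def2-TZVP: this step's barrier moves by +4.9 kcal/mol between the two. Eight of ten of the 255 steps of its class computed alike show a move between +3.7 kcal/mol and +6.3 kcal/mol, with a median of +5.2 kcal/mol: this step lies inside that span. For a next step of this class computed alike: add the class's median to the barrier at B3LYP-D3(BJ)/def2-SVP and allow for 1.5 kcal/mol: so near the sum came to the barrier at B3LYP-D3(BJ)/def2-TZVP in eight of ten or more of these steps. This step's own sum, 12.9 kcal/mol, misses its barrier at B3LYP-D3(BJ)/def2-TZVP by 0.3 kcal/mol: within the allowance.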